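The case is a hydrogen shift within one small, heavily substituted chain, written with labels as `[H]/N=[CH:2]/[C:5](O)=[C:1](/N)O>>N=[C:2]=[C:5](O)[CH:1](N)O`. In the reactant `[H]/N=[CH:2]/[C:5](O)=[C:1](/N)O` three carbon atoms carry the whole event. C2 is the carbon of an imine group: it is doubly bonded to a nitrogen that bears one hydrogen, and it holds H2. Its neighbour C5 carries a hydroxyl group and is drawn with a double bond to C1. C1 in turn carries an amino group and a second hydroxyl group, and it has no hydrogen of its own.

In the product `N=[C:2]=[C:5](O)[CH:1](N)O` the former H2 stands on C1, which now has four single bonds, while C2 is drawn with two double bonds, one to nitrogen and one to C5. Reading the two drawings against each other gives the list of changes. C1-H2 forms. C2-H2 breaks. C5-C2 rises to a double bond, and C1-C5 drops to a single bond. H2 travels between two carbons that are both attached to C5, so the reacting atoms C1, C5, C2 and H2 form a ring of four atoms at the transition state.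

The drawings leave several things open. How long are the two bonds to H2 at successive places on the path, and what bond order does each have there? Where on the path does the transition state lie? Do the bond changes come in one stage or in several? And how high is the barrier for passing a hydrogen across this ring of four?

Two conventions are needed to follow the path: the bond orders are of Wiberg's kind, in the IAO basis and the charges are IAO charges, and unless something else is named, an energy here is an electronic energy at B3LYP-D3(BJ)/def2-SVP in the gas phase, and a barrier is counted from the minimum at the reactant end of the path.

The place to look on the reactant side is H2 and its two carbon partners, the one it is attached to and the one it is going to. In the calculation, 23% into the stretch of the path in which the bonds change, the electronic energy at B3LYP-D3(BJ)/def2-SVP in the gas phase stands at 68.0 kcal/mol above the minimum at the reactant end of the path; C1-H2 is 1.81 Å long (bond order 0.10), C2-H2 is 1.18 Å long (0.77).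

The next matter is the location of the saddle point within the stretch. On this, the transition state lies at 50% of the stretch of the path in which the bonds change, and judged by how far the bond changes have come, the transition state is central. Regarding the number of stages, along the path the bonds change in one stage. The progress of each bond to H2 has its own computed marker: C2-H2 reaches half of its change at 47% of the stretch of the path in which the bonds change, while C1-H2 reaches half of its change at 53% of that stretch.

Beyond the saddle point the same two distances are again what there is to inspect, now on the product side. Here 76% into the stretch of the path in which the bonds change, the electronic energy at B3LYP-D3(BJ)/def2-SVP in the gas phase stands at 67.2 kcal/mol above the minimum at the reactant end of the path; C1-H2 is 1.21 Å long (bond order 0.76), C2-H2 is 1.74 Å long (0.11).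

What remains is the height of the passage. The path's own top corresponds to a barrier in electronic energy above the minimum at the reactant end of the path at B3LYP-D3(BJ)/def2-SVP in the gas phase that comes to 79.2 kcal/mol. A single-point energy on the same geometries yields a barrier in electronic energy above the minimum at the reactant end of the path at ωB97M-V/def2-TZVP//B3LYP-D3(BJ)/def2-SVP in the gas phase that comes to 81.2 kcal/mol.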